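Which bonds have to be made and which broken in this reaction, `CC[C@:6]12C(OC)=[CH:7][C@H:4]([N:3]=[N:9]1)[N:2]=[N:8]2>>CC[c:6]1c(OC)[cH:7][cH:4][n:3][n:9]1.[N:2]#[N:8]`? As drawn, from left to right, this step is a retro-Diels-Alder loss of dinitrogen from the bicyclic adduct of an azine and an alkyne. Look at the reactant, `CC[C@:6]12[N:8]=[N:2][C@H:4]([CH:7]=C1OC)[N:3]=[N:9]2`, and you find two bridgehead atoms, C6 and C4, joined by three bridges of two atoms each: N9 and N3, N8 and N2, and a pair of carbons, C7 and the carbon that bears the methoxy group. What sits on those bridgeheads? C6 carries an ethyl group and C4 a single hydrogen; C7 has a hydrogen too. Which bonds go? Two break, C6-N8 and N2-C4. And which bonds are new? You will find no pair of atoms bonded on the product side that stood apart in the reactant. N8 and N2 leave as a pair: `[N:2]#[N:8]` is dinitrogen, and N8-N2, double in the reactant, is a triple bond there. The other product, `CC[c:6]1[n:9][n:3][cH:4][cH:7]c1OC`, is a six-membered ring of four carbons and two adjacent nitrogens. C6-N9, C4-N3 and C4-C7, each single in the reactant, gain double-bond character in that ring. N3-N9, drawn double in the reactant, is the ring bond between its two nitrogens. By reaction energy is meant the difference between the separate, relaxed molecules of the two sides; the geometries come from B3LYP-D3(BJ)/def2-SVP and stay the same at both levels; the comparison is of electronic energies in the gas phase. The reaction energy of this step is -65.5 kcal/mol at M06-2X/def2-TZVP, -63.1 kcal/mol at ωB97M-V/def2-TZVP: a shift of +2.4 kcal/mol. In this class, with 54 steps counted, the shift has a median of +2.0 kcal/mol, eight of ten from +1.7 kcal/mol to +2.2 kcal/mol; this step, one of those counted, lies over that span. With a further step of this class in hand, the reaction energy at ωB97M-V/def2-TZVP is estimated as the one at M06-2X/def2-TZVP plus 2.0 kcal/mol, with a margin of 0.3 kcal/mol, as far as that span reaches from the median; such a margin covers the move from one level to the other and says nothing of the error left at the second. This step by the rule: -65.5 kcal/mol plus 2.0 kcal/mol comes to -63.5 kcal/mol; at ωB97M-V/def2-TZVP the calculation gives -63.1 kcal/mol, 0.4 kcal/mol away, outside the margin; if the 2.0 kcal/mol is left out, the gap comes to 2.4 kcal/mol.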